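`C[N+:1](=[CH2:8])[N-:3]C(=O)C(F)(F)F.N#CC[CH:6]=[CH2:2]>>C[N:1]1[CH2:8][C@@H:6](CC#N)[CH2:2][N:3]1C(=O)C(F)(F)F`

`C[N+:1](=[CH2:8])[N-:3]C(=O)C(F)(F)F.C[CH:6]=[CH2:2]>>C[N:1]1[CH2:8][C@H:6](C)[CH2:2][N:3]1C(=O)C(F)(F)F`

Each of the two reactions drawn here, read from left to right, is a 1,3-dipolar cycloaddition of an azomethine imine to an alkene.

The two structures differ at one position: C6 of the alkene carries a cyanomethyl group in the cyanomethyl member and a methyl group in the methyl member. That group sits directly on C6, an atom that takes up a new bond in the cycloaddition. In the cyanomethyl member, the cyano group stands on the methylene attached to C6 and takes no part in the bond changes as drawn. C2, the other alkene carbon, is a terminal methylene in both members.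

The azomethine imine is common to both reactions. Its central atom N1 bears a methyl group and the formal positive charge, and it is doubly bonded to the methylene carbon C8. N3, singly bonded to N1, bears a trifluoroacetyl group and the formal negative charge.

Two bonds form in each reaction: C8-C6 and N3-C2. No bond is drawn as breaking outright: C8-N1 drops to a single bond, and C6-C2 drops to a single bond. The formal charges are gone in the products.

Each product contains a saturated five-membered ring with two adjacent nitrogen atoms. Read round the ring, the atoms run N1, C8, C6, C2, N3, and N3 is joined back to N1. N1 keeps its methyl group and N3 its trifluoroacetyl group, while C6 is now a ring stereocentre carrying the varied group, drawn with one configuration in each product.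

Electronic energy and the gas phase apply to every barrier here; either member's barrier starts from the separated molecules; which barrier is the lower is said only for gaps over 1.0 kcal/mol; both levels use one set of geometries, optimised at B3LYP-D3(BJ)/def2-SVP.

The cyanomethyl member's barrier stands at 5.2 kcal/mol and the methyl member's at 6.3 kcal/mol at B3LYP-D3(BJ)/def2-SVP: the cyanomethyl member has the lower barrier, by 1.1 kcal/mol.

At ωB97M-V/def2-TZVP the barrier is 11.6 kcal/mol for the cyanomethyl member and 12.5 kcal/mol for the methyl member: 0.9 kcal/mol apart, and so too close to call.

Set against B3LYP-D3(BJ)/def2-SVP, ωB97M-V/def2-TZVP moves the cyanomethyl member's barrier by +6.4 kcal/mol and the methyl member's by +6.2 kcal/mol; taken as the methyl member's barrier less the cyanomethyl member's, the gap is +1.1 kcal/mol at B3LYP-D3(BJ)/def2-SVP and +0.9 kcal/mol at ωB97M-V/def2-TZVP, a move of 0.2 kcal/mol.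

For the 105 pairs counted in this class, which 134 reactions make up, by size, the median move is 5.4 kcal/mol for a barrier and 0.4 kcal/mol for a gap, and eight gaps of ten move by 0.9 kcal/mol or less; of the 79 pairs whose gap is called at B3LYP-D3(BJ)/def2-SVP, the order at ωB97M-V/def2-TZVP is the same in 70, the reverse in 1 and too close to call in 8; this pair is one of those counted.

If a further pair of this class is in question, carry the gap over from B3LYP-D3(BJ)/def2-SVP to ωB97M-V/def2-TZVP unchanged and allow 0.9 kcal/mol, which covers eight cases of ten; the barriers themselves move at least twice as far: 5.4 kcal/mol in the median against 0.4 kcal/mol; the 0.9 kcal/mol comes from the spread of the gaps' moves and says nothing of the error of either level.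

This pair's gap moves by 0.2 kcal/mol, within the allowance of 0.9 kcal/mol; the order of the two is called at B3LYP-D3(BJ)/def2-SVP and too close to call at ωB97M-V/def2-TZVP.

How often such an estimate holds was counted on some computed cases of the class; for further cases it may hold less often.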